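As drawn, the reactant `C[c:5]1o[c:7](N)[c:6](C)[c:9]1C` is a five-membered ring of one oxygen and four carbons, every carbon substituted. C5 and C7 are the two carbons bonded to the ring oxygen. C5 carries a methyl group and C7 an amino group. C6, the neighbour of C7, and C9, the neighbour of C5, each carry a methyl group. In the product `C[C@@:5]12O[C@:7]1(N)[C:6](C)=[C:9]2C` the ring oxygen is still bonded to both C5 and C7, and these two carbons are now bonded to each other. The bond list is short. C7-C5 forms across the ring, C7-C6 drops to a single bond, C6-C9 rises to a double bond, and C5-C9 drops to a single bond. A three-membered ring of the oxygen, C5 and C7 thus shares an edge with a four-membered ring of C5, C7, C6 and C9, and the reacting atoms C5 and C7 at the transition state form that ring of three with the bridging oxygen.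

From the structures alone, the forecaster reasoned that the closure would have to pay for the delocalised stabilisation of the reactant ring and for building a compact fused bicycle. It thought the amino group on C7 would ease the pyramidalisation there, but it assumed that the net effect on the barrier would be slight. A very costly step was therefore expected. The forecaster argued that a step so strongly uphill should have a transition state resembling the product, with the new bond largely made. It also pictured one continuous motion, and it expected no intermediate and no shoulder on the way.

Two conventions are needed to follow the path. For the energies, the level is B3LYP-D3(BJ)/def2-SVP in the gas phase and the energies are given in electronic energy, unless something else is named; a barrier is counted from the minimum at the reactant end of the path. For the bonding, the charges are IAO charges and the bond orders are of Wiberg's kind, in the IAO basis.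

The quantity to watch is the separation of the two carbons flanking the oxygen. On the reactant side of the summit, 25% into the stretch of the path in which the bonds change, the electronic energy at B3LYP-D3(BJ)/def2-SVP in the gas phase stands at 87.6 kcal/mol above the minimum at the reactant end of the path; C7-C5 is 1.92 Å long (bond order 0.32). The location of the summit itself is the next question, and the transition state lies at 32% of the stretch of the path in which the bonds change. On its position: the blind forecast that the transition state would be late does not hold: judged by how far the bond changes have come, the transition state is early.

Beyond the summit, the thing to look at is again the new bond and the energy that goes with it. On the product side, 52% into the stretch of the path in which the bonds change, the electronic energy at B3LYP-D3(BJ)/def2-SVP in the gas phase stands at 86.0 kcal/mol above the minimum at the reactant end of the path; C7-C5 is 1.75 Å long (bond order 0.56). As to the progress of the new bond, C7-C5 is half changed at 45% of the stretch of the path in which the bonds change. On the form of the path: the blind forecast that the path would run in one stage holds: the path has a single stage.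

There remains the height. For the path itself the calculation gives a barrier of 87.8 kcal/mol in electronic energy above the minimum at the reactant end of the path at B3LYP-D3(BJ)/def2-SVP in the gas phase. A single-point evaluation on the same geometries gives a barrier of 86.4 kcal/mol in electronic energy above the minimum at the reactant end of the path at ωB97M-V/def2-TZVP//B3LYP-D3(BJ)/def2-SVP in the gas phase. On the height: the blind forecast of 75.0 kcal/mol for the barrier in electronic energy above the minimum at the reactant end of the path at B3LYP-D3(BJ)/def2-SVP in the gas phase came out 12.8 kcal/mol too low.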